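Question: which bonds are new and which are gone in `C[N+:3](C)([C@@H:8](c1ccncc1)[CH:4]=[CH2:5])[O-:2]>>C[N:3](C)[O:2][CH2:5]/[CH:4]=[CH:8]\c1ccncc1`, and what reaction energy belongs to the step?

Answer: on the left, N3 carries two methyl groups, O2 and C8, with the formal positive charge on N3 and the formal negative charge on O2. C8 is a stereocentre that bears a hydrogen, a pyridine ring joined through the ring carbon opposite the ring nitrogen, and a vinyl group whose inner carbon is C4 and whose terminal methylene carbon is C5. The step drawn here, read from left to right, is a [2,3]-Meisenheimer rearrangement of an allylic amine oxide.

The atoms O2, N3, C8, C4 and C5 form a chain of five atoms in the reactant, and its two ends, O2 and C5, become bonded in the product. That product is a neutral hydroxylamine, with no formal charge on N3 or on O2. C5-O2 forms, and C5 is now a methylene carbon bearing oxygen. C8-N3 breaks, so C8 carries no nitrogen and is no longer a stereocentre. C5-C4 drops to a single bond, and C4-C8 rises to a double bond. On that new double bond the pyridine ring on C8 and the methylene carbon C5 on C4 are drawn cis to each other.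

Everything here is at B3LYP-D3(BJ)/def2-SVP in the gas phase, the geometries and harmonic frequencies too; throughout this class one molecule becomes another; each reaction energy is the difference between the reactant and the product, each at its lowest located minimum: what the product side has, less what the reactant side has; each species counts as an ideal gas at 1 atm, 298.15 K; what is called the entropy term is minus the temperature times the change of entropy: plus where entropy is lost, minus where it is gained. For this step the calculation gives a reaction energy of -18.2 kcal/mol in electronic energy and of -18.8 kcal/mol in free energy: its correction is -0.6 kcal/mol. By itself the entropy term is -1.0 kcal/mol: no molecule is gained or lost, so almost none of the free motion becomes vibration, or vibration free motion; the rest of the correction, +0.4 kcal/mol, is zero-point energy and thermal enthalpy. Whatever the class, over 17,607 computed steps in which one molecule becomes another, the largest with 26 non-hydrogen atoms, the median correction is +0.1 kcal/mol, four in five from -1.6 kcal/mol to +3.1 kcal/mol; for any such step of a class not counted here the rule by the count of molecules lets the electronic reaction energy stand as the estimate; margin 3.0 kcal/mol. In this class by itself 91 steps are counted: a median correction of -1.8 kcal/mol, with four in five from -2.5 kcal/mol to -1.0 kcal/mol; the step told here stands over that range. With the class known, take 1.8 kcal/mol off a further step's electronic reaction energy to get the one in free energy, with a margin of 0.8 kcal/mol, that range's farthest reach from its median, which covers at least four in five of the counted steps; both margins are on the correction between the two kinds of energy, neither on the level's own error. Here the rule by the count of molecules leaves -18.2 kcal/mol as it stands, and the calculation gives -18.8 kcal/mol: a gap of 0.6 kcal/mol, inside that rule's margin of 3.0 kcal/mol. By the class's median, -18.2 kcal/mol less 1.8 kcal/mol, the estimate for this step is -20.0 kcal/mol: a gap of 1.2 kcal/mol to the computed -18.8 kcal/mol, outside the class's margin of 0.8 kcal/mol; of the two the rule by the count of molecules lands nearer.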